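The six-membered ring of `O=[N+]([O-])c1cccc(-[c:7]2[n:5][n:4][cH:3][n:1][n:8]2)c1` holds four nitrogen atoms, N1, N4, N5 and N8, and two carbon atoms, C3 and C7. C3 carries a hydrogen and has N1 and N4 as neighbours; C7 carries the nitrophenyl group and has N5 and N8 as neighbours. The triple bond of `[CH:2]#[C:10]C` joins C2, which carries a hydrogen, to C10, which carries the methyl group. The reaction as drawn is `O=[N+]([O-])c1cccc(-[c:7]2[n:5][n:4][cH:3][n:1][n:8]2)c1.C[C:10]#[CH:2]>>C[C:10]1=[CH:2][C@:7]2(c3cccc([N+](=O)[O-])c3)[N:5]=[N:4][C@H:3]1[N:1]=[N:8]2`. As drawn, from left to right, this step is a Diels-Alder reaction of an azine with an alkyne. Two bonds form, C7-C2 and C3-C10. C7-N5, C7-N8, N1-C3 and N4-C3 drop to single bonds and C2-C10 drops from a triple to a double bond, while N5-N4 and N8-N1 rise to double bonds. In the product, C10 with its methyl group stands next to C3, and all four nitrogen atoms remain.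

The forecaster reasoned that the ring should be strongly short of electrons. It reasoned that the nitrophenyl group on C7 should pull electron density further and speed the reaction. The forecaster thought propyne a weak partner for such a ring. The forecaster argued that an alkyne should react less willingly than an alkene. The forecaster reasoned that the step should trade pi bonds of the ring and the alkyne for two sigma bonds. It expected the step to release energy, and it expected the alkyne to give a costlier bicycle than an alkene would.

Now the height of the climb. Unless something else is named, an energy here is an electronic energy at ωB97M-V/def2-TZVP on geometries from B3LYP-D3(BJ)/def2-SVP in the gas phase and a barrier is counted from the separated molecules. The calculation arrives at a barrier that comes to 17.0 kcal/mol above the separated molecules, in electronic energy at ωB97M-V/def2-TZVP//B3LYP-D3(BJ)/def2-SVP in the gas phase. The blind forecast of 24.0 kcal/mol for the barrier in electronic energy above the separated molecules at ωB97M-V/def2-TZVP//B3LYP-D3(BJ)/def2-SVP in the gas phase lies 7.0 kcal/mol over the calculated value.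

The two partners can also meet first as a complex, and that minimum offers a second starting point. From it, the same saddle point shows a barrier that comes to 21.1 kcal/mol above the complex of the two partners, in electronic energy at ωB97M-V/def2-TZVP//B3LYP-D3(BJ)/def2-SVP in the gas phase.

The level of theory is the next variable, on unchanged geometries. On the geometries optimised at B3LYP-D3(BJ)/def2-SVP, the saddle point's and those of the minima on both sides, the barrier in electronic energy above the separated molecules in the gas phase comes to 14.1 kcal/mol at B3LYP-D3(BJ)/def2-SVP, 12.2 kcal/mol at PBE0-D3(BJ)/def2-TZVP, 17.3 kcal/mol at ωB97X-D/def2-SVP and 17.0 kcal/mol at ωB97M-V/def2-TZVP. Two of these values can also be read as shifts. With B3LYP-D3(BJ)/def2-SVP as the reference, PBE0-D3(BJ)/def2-TZVP//B3LYP-D3(BJ)/def2-SVP gives a barrier, counted from the separated molecules, that is 1.9 kcal/mol lower, in electronic energy in the gas phase. With B3LYP-D3(BJ)/def2-SVP as the reference, ωB97X-D/def2-SVP//B3LYP-D3(BJ)/def2-SVP gives a barrier, counted from the separated molecules, that is 3.2 kcal/mol higher, in electronic energy in the gas phase.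

Solvent enters last, through two continuum treatments of two media. For the first medium, the barrier, counted from the separated molecules, moves by 0.2 kcal/mol on the way from the gas phase into a conductor-like polarizable continuum model of acetonitrile, at B3LYP-D3(BJ)/def2-SVP, in electronic energy: the two values count as about the same, and the barrier, counted from the separated molecules, rises by 2.5 kcal/mol on the way from the gas phase into the SMD (solvation model based on density) continuum model of acetonitrile, at B3LYP-D3(BJ)/def2-SVP, in electronic energy. For the second medium, the barrier, counted from the separated molecules, moves by 0.2 kcal/mol on the way from the gas phase into a conductor-like polarizable continuum model of toluene, at B3LYP-D3(BJ)/def2-SVP, in electronic energy: the two values count as about the same, and the barrier, counted from the separated molecules, rises by 3.3 kcal/mol on the way from the gas phase into the SMD (solvation model based on density) continuum model of toluene, at B3LYP-D3(BJ)/def2-SVP, in electronic energy.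

The step ends in the bicycle `CC1=C[C@]2(c3cccc([N+](=O)[O-])c3)N=N[C@H]1N=N2`. The geometry's own level gives a reaction energy of -30.0 kcal/mol between the minima at the two ends of the path, in electronic energy at B3LYP-D3(BJ)/def2-SVP in the gas phase. The path closes with a reaction energy of -33.1 kcal/mol between the minima at the two ends of the path, in electronic energy at ωB97M-V/def2-TZVP//B3LYP-D3(BJ)/def2-SVP in the gas phase. The two sides show a reaction energy of -37.1 kcal/mol between the separate, relaxed molecules of the two sides, in electronic energy at ωB97M-V/def2-TZVP//B3LYP-D3(BJ)/def2-SVP in the gas phase. On the reaction energy, the blind forecast of -12.0 kcal/mol for the reaction energy in electronic energy between the separate, relaxed molecules of the two sides at ωB97M-V/def2-TZVP//B3LYP-D3(BJ)/def2-SVP in the gas phase lies 25.1 kcal/mol over the calculated value.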